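`Br[C:1]#[N+:5][O-:3].CC[C:9](C)=[CH2:4]>>CC[C@@:9]1(C)[C:1](Br)=[N:5][O:3][CH2:4]1`

`C=C[C:1]#[N+:5][O-:3].CC[C:9](C)=[CH2:4]>>C=C[C:1]1=[N:5][O:3][CH2:4][C@:9]1(C)CC`

The two reactions drawn here belong to one class: read from left to right, each is a 1,3-dipolar cycloaddition of a nitrile oxide to an alkene.

The single change between the two drawings sits on C1: the bromo member carries a bromine atom there, and the vinyl member carries a vinyl group, a two-carbon unit with its own carbon-carbon double bond. This is the one group that differs, and it stands directly on an atom that takes on a new bond. In each nitrile oxide, C1 is triple-bonded to N5, N5 carries a positive formal charge, and O3, bonded to N5, carries a negative one. The partner in both members is the same alkene: C4 is a methylene end double-bonded to C9, and C9 bears a methyl group and an ethyl group. Two bonds form, C1-C9 and O3-C4. C9-C4 drops to a single bond, and C1-N5 is a double bond in the product. No bond breaks outright as drawn. Each product is a neutral five-membered ring that runs from C1 to N5, O3, C4 and C9, and back to C1. C1 still holds the bromine atom or the vinyl group, and the double bond of the vinyl group is untouched as drawn. C4 is a ring methylene beside O3. C9 has four carbon neighbours and is a stereocentre as drawn.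

A barrier means, for both members, the height above the separated molecules; a gap is called only where it is larger than 1.0 kcal/mol; each structure is the one optimised in the gas phase, with the solvent model added by a single-point calculation; electronic energy and the level B3LYP-D3(BJ)/def2-SVP apply to every barrier here. The bromo member's barrier stands at 7.7 kcal/mol and the vinyl member's at 13.5 kcal/mol in the gas phase; the bromo member's is the lower by 5.8 kcal/mol. In a conductor-like polarizable continuum model of toluene the barrier is 8.6 kcal/mol for the bromo member and 14.2 kcal/mol for the vinyl member; the bromo member's is the lower by 5.6 kcal/mol. Between the gas phase and the conductor-like model of toluene the two barriers move by +0.9 kcal/mol (the bromo member) and +0.7 kcal/mol (the vinyl member); the gap between the two, counted as the vinyl member's barrier less the bromo member's, changes from +5.8 kcal/mol to +5.6 kcal/mol, by 0.2 kcal/mol. Among 781 counted pairs that 884 reactions of the class form, the sizes of the moves have these medians: 0.9 kcal/mol for a barrier, 0.2 kcal/mol for a gap; for eight of ten gaps the move is 0.4 kcal/mol or less; of the 445 pairs whose gap is called in the gas phase, the order in the conductor-like model of toluene is the same in 420, the reverse in none and too close to call in 25; this pair is one of those counted. When a further pair of the class is taken up, the estimate of the gap in the conductor-like model of toluene is the gap in the gas phase, to within 0.4 kcal/mol in eight cases of ten; the barriers themselves move at least twice as far: 0.9 kcal/mol in the median against 0.2 kcal/mol; how true the continuum model is lies outside these numbers. The gap of this pair moves by 0.2 kcal/mol, which lies within the 0.4 kcal/mol that covers eight cases of ten; and the order stands: the lower barrier is the bromo member's in the gas phase and in the conductor-like model of toluene.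

How often such an estimate holds was counted on some computed cases of the class; for further cases it may hold less often.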